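A benzene ring with two groups on it, set directly across from one another, is what the left side of this drawing shows: `COC(=O)c1cc[c:6]([N+:8]#[C-:3])cc1>>COC(=O)c1cc[c:6]([C:3]#[N:8])cc1`. The step drawn here, read from left to right, is a rearrangement of an isocyanide to a nitrile.

Ring carbon C6 carries the reacting group, and the ring carbon opposite C6 carries a methyl ester. The ester has the same atoms and the same connections on both sides of the arrow. The two ring carbons flanking C6 each bear one hydrogen and no other group, and the two ring carbons flanking the ester carbon are the same. The ring itself has six carbons in both molecules.

In the reactant, C6 is bonded to N8, and N8 is joined by a triple bond to the end carbon C3. As drawn, N8 carries a formal plus charge and C3 a formal minus charge, and the molecule as a whole is neutral. C3 has N8 as its one partner, with no hydrogen and no further group on it.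

This is one molecule going to one molecule, with nothing added and nothing lost, so reactant and product have the same atoms. Two bonds change. C6-N8 breaks and C6-C3 forms. The two atoms of the reacting group keep their triple bond, while the end of the group that faces the ring is swapped. In the product the new bond ties C6 to C3, N8 is the end atom of a cyano group, and the drawing carries no formal charges.

Gas phase, electronic energies, barriers from the reactant at its lowest located minimum; the geometries come from B3LYP-D3(BJ)/def2-SVP. At B3LYP-D3(BJ)/def2-SVP this step's barrier is 42.4 kcal/mol, at B3LYP-D3(BJ)/def2-TZVP 39.7 kcal/mol: a move by -2.7 kcal/mol. Over 192 steps of the class, computed alike, that change has a median of -2.8 kcal/mol; its middle eight tenths run from -3.4 kcal/mol to -2.5 kcal/mol: this step lies inside that span. In eight of ten or more of these steps the class's median, added to the barrier at B3LYP-D3(BJ)/def2-SVP, gave the barrier at B3LYP-D3(BJ)/def2-TZVP to within 0.6 kcal/mol: on a next step of the class computed alike allow for that much. This step's own sum, 39.6 kcal/mol, misses its barrier at B3LYP-D3(BJ)/def2-TZVP by 0.1 kcal/mol: within the allowance.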